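A sceptic starts with what the drawing alone can settle, and asks for numbers afterwards. The reaction as drawn is `CC(=O)c1ccc(/[C:7](=[N:6]\C)[N:8]=[N+:3]=[N-:2])cc1>>CC(=O)c1ccc(-[c:7]2[n:6](C)[n:2][n:3][n:8]2)cc1`. On the left, C7 carries a benzene ring whose opposite position holds an acetyl group, and C7 is also joined by a double bond to N6 and by a single bond to N8. N6 bears a methyl group. N8 starts a chain of three nitrogens, N8, N3 and N2, in which N3 has the formal positive charge and the end atom N2 the formal negative one. Neither N6 nor N2 carries a hydrogen. In the drawing, N6 and N2 are unbonded and connected only through C7, N8 and N3.

On the right, the methyl group and the aryl group have kept their places, and the acetyl group and the benzene ring are drawn as before. The product has no formal charges and holds a five-membered ring of four nitrogens and one carbon. That ring runs from C7 through N6, N2, N3 and N8 and back to C7. The new bond that closes it is N6-N2. Three further bonds are in play: C7-N8, N6-C7 and N3-N2.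

As drawn, from left to right, this step is an azide-tetrazole ring closure.

The drawing stops there, and it leaves several things open. How many stages does the path have? How high is the barrier? Where on the path does the transition state lie, and how long is N6-N2 at that spot? An energy means something only once its terms are fixed. Unless something else is named, an energy here is an electronic energy at B3LYP-D3(BJ)/def2-SVP in the gas phase, and a barrier is counted from the minimum at the reactant end of the path. A bond order needs the same care. Bond orders are Wiberg bond orders in the IAO basis and charges are IAO charges.

The count of stages has to be known ahead of any height, as it tells us how many climbs there are to measure. The path has a single stage.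

What does the climb cost, then? The calculation gives a barrier in electronic energy above the minimum at the reactant end of the path at B3LYP-D3(BJ)/def2-SVP in the gas phase that comes to 13.1 kcal/mol, and beside it stands a barrier in electronic energy above the minimum at the reactant end of the path at ωB97M-V/def2-TZVP//B3LYP-D3(BJ)/def2-SVP in the gas phase that comes to 13.8 kcal/mol.

A height alone leaves the position of the maximum unknown, so where does it stand? The transition state comes at 32% of the stretch of the path in which the bonds change. The thing to inspect at that spot is the gap between N6 and N2, the two atoms that the drawing shows unbonded on the left. 32% into the stretch of the path in which the bonds change, the electronic energy at B3LYP-D3(BJ)/def2-SVP in the gas phase stands at 13.1 kcal/mol above the minimum at the reactant end of the path; N6-N2 is 2.20 Å long (bond order 0.32).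

Is that position early or late, once the bond changes are the yardstick? Judged by how far the bond changes have come, the transition state is early. And where along the stretch does the new bond reach the midpoint of its own change? N6-N2 reaches half of its change at 59% of the stretch of the path in which the bonds change.

The next place to inspect lies on the product side of the saddle point, and the questions stay the same: how long is the gap between N6 and N2 there, what is its bond order, and what is the energy? 75% into the stretch of the path in which the bonds change, the electronic energy at B3LYP-D3(BJ)/def2-SVP in the gas phase stands at 1.7 kcal/mol above the minimum at the reactant end of the path; N6-N2 is 1.69 Å long (bond order 0.86). The point at 75% of that stretch is not the path's end: its energy stands 19.8 kcal/mol above the minimum at the product end of the path. The whole path comes out with a reaction energy of -18.1 kcal/mol in electronic energy between the minima at the two ends of the path at B3LYP-D3(BJ)/def2-SVP in the gas phase.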